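What sits at the reacting atoms? The step as drawn is `[BH3-:7][NH3+:9].C1CC1[CH:8]=[O:6]>>[BH2:7][NH2:9].C1CC1[CH2:8][OH:6]`. As drawn, from left to right, this step is a transfer of two hydrogens from an amine borane to a carbonyl group.

The amine borane `[BH3-:7][NH3+:9]` has three hydrogens on B7, H7 among them, and three on N9, H9 among them; B7 bears a formal negative charge and N9 a formal positive charge. The other reactant, `[O:6]=[CH:8]C1CC1`, is an aldehyde: C8 bears one hydrogen and a three-membered carbon ring, and it has a double bond to O6.

Which bonds change? H7 passes from B7 to C8: B7-H7 breaks and H7-C8 forms. H9 passes from N9 to O6: H9-N9 breaks and H9-O6 forms. C8-O6 drops to a single bond.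

What stands at the end? The product `[BH2:7][NH2:9]` has two hydrogens on B7, two on N9, and no formal charges. The product `[OH:6][CH2:8]C1CC1` is an alcohol, with two hydrogens on C8 and the former H9 on O6.

Every structure stays as optimised in the gas phase; a solvent model changes the energy alone; every barrier is taken from the separated molecules; barriers are told in electronic energy, at B3LYP-D3(BJ)/def2-SVP. From the gas phase to a conductor-like polarizable continuum model of acetonitrile this step's barrier goes from 2.3 kcal/mol to 11.4 kcal/mol; that makes a shift of +9.1 kcal/mol. Looking at all 62 counted steps of this class, the barrier shifts by a median of +9.6 kcal/mol, in eight of ten steps by +8.3 kcal/mol to +10.7 kcal/mol; this step is one of the counted; it lies within that span. Where a further step of this class comes in, the barrier in the conductor-like model of acetonitrile is estimated as the one in the gas phase plus 9.6 kcal/mol; the margin that goes with the estimate is 1.3 kcal/mol, the farthest that the span runs from its median; the margin speaks of the shift alone and leaves open whether the continuum model is right. With this step's own numbers the rule reads 2.3 kcal/mol plus 9.6 kcal/mol, or 11.9 kcal/mol; the barrier computed in the conductor-like model of acetonitrile is 11.4 kcal/mol; the gap, 0.5 kcal/mol, lies inside the margin; without the 9.6 kcal/mol of the rule the gap is 9.1 kcal/mol.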